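`C[C:9](=[CH2:4])[CH-:1][N+:3](c1ccc(Br)cc1)=[CH2:5]>>C[C:9]1=[CH:1][N:3](c2ccc(Br)cc2)[CH2:5][CH2:4]1`

`COc1ccc([N+:3]([CH-:1][C:9](C)=[CH2:4])=[CH2:5])cc1>>COc1ccc([N:3]2[CH:1]=[C:9](C)[CH2:4][CH2:5]2)cc1`

Taken from left to right as drawn, the one reaction is a 1,5-electrocyclisation of a C-vinyl azomethine ylide and so is the other.

Note to self: one change separates the two reactions. The group on N3 is 4-bromophenyl in the 4-bromophenyl member and 4-methoxyphenyl in the 4-methoxyphenyl member. The atom labels and the bond changes are the same in both members.

Left-hand side: an open chain. The methylene end C5 is double-bonded to N3, N3 is bonded to C1, C1 is bonded to C9, and C9 is double-bonded to the methylene end C4. N3 carries a formal plus charge and C1 a formal minus charge.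

Right-hand side: a neutral five-membered ring. Its atoms run N3, C1, C9, C4, C5 and back to N3.

The one new bond is C4-C5, which closes the ring. No bond breaks. N3-C5 drops to a single bond, C9-C4 drops to a single bond, and C1-C9 rises to a double bond. The formal charges on N3 and C1 are gone.

Where the changed group sits: on both sides its aryl ring is bonded directly to N3, an atom whose bonds change. The bromine or the methoxy group stands para to the ring carbon bonded to N3, outside the atoms whose bonds change.

A difference of 1.0 kcal/mol or less is too close to call; above that, the lower reaction energy is the more negative or less positive one; both reaction energies are defined alike: the difference between the reactant and the product, each at its lowest located minimum, with the left-hand side subtracted; the level B3LYP-D3(BJ)/def2-SVP and electronic energy are common to the four reaction energies; the structures of reactants and products were optimised once, in the gas phase, and both media use them.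

The reaction energies in the gas phase are -46.3 kcal/mol (the 4-bromophenyl member) and -43.1 kcal/mol (the 4-methoxyphenyl member); the 4-bromophenyl member's reaction energy is the lower of the two, by 3.2 kcal/mol.

In a conductor-like polarizable continuum model of toluene the 4-bromophenyl member shows a reaction energy of -46.3 kcal/mol, the 4-methoxyphenyl member one of -42.8 kcal/mol: a difference of 3.5 kcal/mol, and the 4-bromophenyl member lies lower.

The difference, the 4-methoxyphenyl member's reaction energy less the 4-bromophenyl member's, is what a formal exchange would cost or give: the 4-methoxyphenyl member's reaction forwards together with the 4-bromophenyl member's backwards.

The 4-bromophenyl member's reaction energy shifts by 0.0 kcal/mol between the gas phase and the conductor-like model of toluene; the 4-methoxyphenyl member's shifts by +0.3 kcal/mol; the difference reads +3.2 kcal/mol in the gas phase and +3.5 kcal/mol in the conductor-like model of toluene and so changes by 0.3 kcal/mol.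

In this class, where 122 pairs of 78 reactions are counted, 0.4 kcal/mol is the median size of a difference's change, 0.9 kcal/mol that of a reaction energy's shift; in eight pairs out of ten the change is 0.7 kcal/mol or less; for the 107 pairs that can be ranked in the gas phase, the ranking in the conductor-like model of toluene is the same in 100, reversed in none and too close to call in 7; that count includes this pair.

Looking ahead to the next pair of this class, carry the difference in the gas phase over unchanged; eight times out of ten the difference in the conductor-like model of toluene lies within 0.7 kcal/mol of that; of the 107 ranked pairs the ranking survives in 100; one reaction energy alone shifts by 0.9 kcal/mol in the median, at least double the 0.4 kcal/mol of a difference; what is measured is the change of medium, not the error of the continuum model.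

Carried over unchanged, this pair's difference would be off by 0.3 kcal/mol, within the 0.7 kcal/mol allowed; and the 4-bromophenyl member keeps the lower reaction energy from the gas phase to the conductor-like model of toluene.

How often such an estimate holds was counted on some computed cases of the class; for further cases it may hold less often.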